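Question: for the step `C[Si:3](C)(C)[N:2](c1cccnc1)[CH:7]=[O:9]>>C[Si:3](C)(C)[O:9]/[CH:7]=[N:2]/c1cccnc1`, which bonds change between the labelled atoms, what stands at those atoms, how high is the barrier, and where does this step stand among its like?

Answer: Si3-O9 has to be made and Si3-N2 has to be broken, while N2-C7 rises to a double bond and C7-O9 drops to a single bond. The step drawn here, read from left to right, is a 1,3-shift of a silyl group from nitrogen to oxygen.

The reactant is a formamide with no hydrogen on its nitrogen. N2 carries three groups: the trimethylsilyl group through Si3, the formyl carbon C7, and a pyridine ring through one of the ring carbons. Si3 carries three methyl groups besides N2, and all three stay on it through the step. C7 carries one hydrogen and is double-bonded to O9, which has no other neighbour in the reactant. The atoms Si3, N2, C7 and O9 thus form an open chain, with silicon at one end and the carbonyl oxygen at the other. The pyridine ring is six-membered and holds one ring nitrogen. A single carbon separates that ring nitrogen from the ring carbon that bears the amide nitrogen. This ring nitrogen has no bond that changes. Neither structure carries a formal charge.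

The product is a silyl formimidate. New in it are Si3-O9 and the double bond N2-C7, which is drawn with O9 and the pyridine ring on opposite sides. O9 now bears silicon and C7, C7 keeps its hydrogen, and N2 bears the pyridine ring and no silicon.

Gas phase, electronic energies, barriers from the reactant at its lowest located minimum; the geometries come from B3LYP-D3(BJ)/def2-SVP. 19.6 kcal/mol at M06-2X/def2-TZVP, 18.5 kcal/mol at ωB97M-V/def2-TZVP: this step's barrier moves by -1.1 kcal/mol between the two. For that change the class's median is -1.3 kcal/mol over 137 steps computed alike; eight of ten lie between -1.7 kcal/mol and -0.6 kcal/mol; this step lies inside that span. A next step of this class computed alike: its barrier at M06-2X/def2-TZVP plus the class's median, give or take 0.7 kcal/mol, is what to expect at ωB97M-V/def2-TZVP: it held in eight of ten or more of these steps. For this step too the sum came within the allowance: 18.3 kcal/mol, 0.2 kcal/mol from its barrier at ωB97M-V/def2-TZVP; with nothing added the two barriers lie 1.1 kcal/mol apart; this step is one of the 137 steps counted.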